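The drawn structures set the case: `c1(C(N[C@H]2[C@H](c3cc(C)ccc3OCC2)O)=O)ccc(cc1)-[c:1]1[n:3][n:7][c:10]([n:8][n:11]1)C.[CH:4]1CC[CH:6]=1>>c12OCC[C@@H](NC(c3ccc(cc3)[C@@:1]34[C@H:6]5CC[C@H:4]5[C@@:10]([N:8]=[N:11]4)(C)[N:7]=[N:3]3)=O)[C@@H](O)c2cc(cc1)C`. In the substrate, C1, N3, N7, C10, N8 and N11 make up a six-membered ring of two carbon and four nitrogen atoms. C1 carries a benzene ring, which bears an amide group para to it, and C10 carries a methyl group. The cyclobutene offers its double bond between C4 and C6. Two bonds form, C1-C6 and C10-C4, and C6-C4 turns into a single bond. In the product, C1 and C10 each have four single bonds, N3-N7 and N8-N11 are drawn as double bonds, and all four nitrogen atoms are retained. This is a cycloaddition of an alkene to a tetrazine, as far as the bicycle that still holds nitrogen.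

The forecaster saw the drawings, the changing bonds, the method and the questions, and no number. The forecaster reasoned that the electron-poor tetrazine ring would act as the diene through C1 and C10, with the alkene of the cyclobutene as the two-carbon partner. The four-membered ring should raise the energy of the alkene orbital, and that should ease the reaction. The aryl group at C1 should lower the acceptor orbital of the tetrazine, and the methyl group at C10 should donate weakly. Conjugation between the aryl ring and the tetrazine would be partly sacrificed as C1 pyramidalised, and the forecaster judged that this would add some cost. The forecaster concluded with a single figure for the barrier. The asymmetry of the tetrazine should make the two forming bonds unequal. Attack at the methyl-bearing C10 should keep the aryl carbon planar and conjugated for longer, and it should push developing negative charge toward the part of the ring that the aryl group could stabilise. The forecaster therefore expected C10-C4 to be the more advanced bond and C1-C6 to be the longer of the two.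

Now the energies. Both geometries and energies are those of OrbMol v2, which is a neural network potential. The potential imitates ωB97M-V/def2-TZVPD. Geometries and energies both include a correction from a small network taught on like steps at the potential's target DFT level. In what comes next, gas-phase electronic energy is meant, measured from the two partners' complex. This step has a 15.2 kcal/mol barrier. The blind guess of 17.0 kcal/mol for the barrier turned out 1.8 kcal/mol too high. The overall balance of the step is a -22.9 kcal/mol reaction energy from start to end of the path. The start is one located arrangement of the partners, in one conformer, which need not be the lowest.

The bonds come next, and the charges and the Wiberg bond orders stem from GFN2-xTB. The two forming bonds show a C1-C6 bond order of 0.28 at the saddle and a C10-C4 bond order of 0.31. The alkene bond of the cyclobutene shows a C6-C4 bond order of 1.52. Around C1 the ring has a C1-N3 bond order of 1.24 and a C1-N11 bond order of 1.23. Around C10 it has an N7-C10 bond order of 1.23 and a C10-N8 bond order of 1.23. The two nitrogen-nitrogen bonds show an N3-N7 bond order of 1.54 and an N8-N11 bond order of 1.55.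

The lengths close the account. The two new bonds appear with C1-C6 of length 1.55 Å at the path's end and C10-C4 at 1.54 Å at the path's end. The calculation then places C1-C6 at 2.17 Å in the transition state. The guess of 2.27 Å for C1-C6 came out 0.10 Å too long. The bond at the methyl-bearing carbon appears as C10-C4 at 2.12 Å at the saddle. The guess of 2.17 Å for C10-C4 was 0.05 Å too long.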